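In `C[C:7]#[N+:6][N-:5]c1ccccc1.CC(=O)[C:3]#[CH:1]>>CC(=O)[c:3]1[c:7](C)[n:6][n:5](-c2ccccc2)[cH:1]1`, two bonds form, C7-C3 and N5-C1, and none breaks outright, while the triple bonds C7-N6 and C3-C1 each drop to a double bond. The molecule that carries C7 is an open chain of three reacting atoms, C7, N6 and N5, with a formal positive charge on the central nitrogen N6 and a formal negative charge on the terminal nitrogen N5. C7 is the carbon end of this chain and bears a methyl group. N5 is the nitrogen end and bears a phenyl group, and N6 bears no substituent. The other molecule is a ketone whose carbonyl carbon is attached directly to a carbon-carbon triple bond. C3 is the inner carbon of that triple bond and bears the acetyl group. C1 is its terminal carbon and bears one hydrogen. In the product, N6 and N5 carry no formal charge. The new ring of the product has five atoms, three of them carbon and two of them adjacent nitrogens.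

33 reactions that we have computed ourselves make up a card (a summary in numbers, counted over reactions of one class) of this reaction's class: each is, as drawn, a 1,3-dipolar cycloaddition of a nitrile imine to an alkyne; all of them pair a nitrile imine with a terminal alkyne; of each the card counts the path that bonds the substituted carbon of the alkyne to the carbon end of the dipole; their size: 10 to 15 non-hydrogen atoms in all. Electronic energies throughout, at ωB97M-V/def2-TZVP//B3LYP-D3(BJ)/def2-SVP in the gas phase; barriers are measured from the separated molecules. The card's barriers have a median of 5.5 kcal/mol; eight of ten lie between 1.5 kcal/mol and 9.4 kcal/mol. The card checks itself: one member is left out and estimated by the median of the rest, and so each in turn; the mean miss is 2.3 kcal/mol, and for 52% of the members the estimate comes within two kcal/mol. Left out in its turn, this reaction is given 5.7 kcal/mol. This reaction's own calculation finds a barrier of 1.2 kcal/mol. Against the card's middle eight tenths this barrier lies under the span's lower end. The estimate is 4.5 kcal/mol too high; this miss is larger than the card's mean error, 2.3 kcal/mol. At the saddle point, C7-C3 spans 2.32 Å to 2.47 Å over the card's middle eight tenths, is estimated at 2.36 Å and calculated at 2.43 Å; N5-C1 spans 2.28 Å to 2.45 Å over the card's middle eight tenths, is estimated at 2.38 Å and calculated at 2.25 Å.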